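Look at the two molecules before anything else. One is `CC`, written with labels as `[CH3:6][CH3:1]`: two carbons, C1 and C6, joined by a single bond, and each of them carries one of the hydrogens that matter here, H1 on C1 and H6 on C6. The other is `CC=C=N`, with labels `CC=[C:7]=[NH:3]`. Its C7 stands in the middle of two cumulated double bonds. On one side of C7 you find N3, which bears a hydrogen of its own; on the other side you find a carbon that carries a methyl group.

What has to happen to reach `C=C` and `C/C=C\N`? Read it off the whole equation, `[CH3:6][CH3:1].CC=[C:7]=[NH:3]>>[CH2:6]=[CH2:1].C/C=[CH:7]\[NH2:3]`. H1 leaves its carbon, so C1-H1 breaks, and C7-H1 forms. H6 leaves the neighbouring carbon, so C6-H6 breaks, and N3-H6 forms. Between the two carbons that gave up their hydrogens, C1-C6 rises to a double bond. In the partner, N3-C7 drops to a single bond, while the carbon-carbon double bond beside C7 stays as drawn. You see a transfer of two hydrogens from one molecule to the other.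

Which atoms take part at the saddle point? Count them: C1, H1, C7, N3, H6 and C6. At the transition state these reacting atoms form a ring of six atoms.

Now you need an energy, and an energy needs a convention. For everything that comes next, the level is B3LYP-D3(BJ)/def2-SVP in the gas phase and the energies are given in electronic energy, unless something else is named; a barrier is counted from the separated molecules. The saddle point and the minima on both sides were optimised at that level, and every other level named below is a single point on those same structures.

How high is the barrier at the geometry's own level? What do the other levels give for this same saddle point? And by how much does each differ from the geometry's own level?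

Take the barriers as a set, one level after another: the barrier in electronic energy above the separated molecules in the gas phase, always with the saddle point and the minima on both sides as optimised at B3LYP-D3(BJ)/def2-SVP, comes to 44.6 kcal/mol at B3LYP-D3(BJ)/def2-SVP, 48.7 kcal/mol at B3LYP/def2-SVP, 52.7 kcal/mol at M06-2X/def2-TZVP and 53.4 kcal/mol at ωB97M-V/def2-TZVP.

The two sides of the equation get a paragraph of their own. Between reactants and products the geometry's own level yields a reaction energy of 2.1 kcal/mol in electronic energy between the separate, relaxed molecules of the two sides at B3LYP-D3(BJ)/def2-SVP in the gas phase. With the dispersion term left out you have a reaction energy of 2.9 kcal/mol in electronic energy between the separate, relaxed molecules of the two sides at B3LYP/def2-SVP//B3LYP-D3(BJ)/def2-SVP in the gas phase. Next comes a reaction energy of 1.6 kcal/mol in electronic energy between the separate, relaxed molecules of the two sides at M06-2X/def2-TZVP//B3LYP-D3(BJ)/def2-SVP in the gas phase. The remaining level has a reaction energy of 1.4 kcal/mol in electronic energy between the separate, relaxed molecules of the two sides at ωB97M-V/def2-TZVP//B3LYP-D3(BJ)/def2-SVP in the gas phase.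

Now the shifts in the barrier, in the same order of levels. What does the dispersion term do? Here, at B3LYP-D3(BJ)/def2-SVP, in electronic energy, the D3(BJ) dispersion term lowers the barrier, counted from the separated molecules, by 4.2 kcal/mol. For the next level, in electronic energy in the gas phase, the change from B3LYP-D3(BJ)/def2-SVP to M06-2X/def2-TZVP//B3LYP-D3(BJ)/def2-SVP raises the barrier, counted from the separated molecules, by 8.1 kcal/mol. And for the remaining one, in electronic energy in the gas phase, the change from B3LYP-D3(BJ)/def2-SVP to ωB97M-V/def2-TZVP//B3LYP-D3(BJ)/def2-SVP raises the barrier, counted from the separated molecules, by 8.8 kcal/mol.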